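Question: for the loss of methane from `CC(C)(C)NNN`, how high is the barrier, how long are the changing bonds at the transition state, and where on the path does that transition state lie?

The forecaster could see the drawn structures, the bonds that change, the level of theory and the medium. It could see no number of the calculation. The labelled reaction is `C[C:8](C)([NH:7][NH:9]N)[CH3:1]>>C[C-:8](C)/[NH+:7]=[N:9]\N.[CH4:1]`. In the drawing C8 carries three methyl groups and N7, and N7 is joined to N9, which bears H9 and an amino group. The bond C8-C1 breaks, the bond N9-H9 breaks, and the bond C1-H9 forms, so methane leaves. The product `C[C-:8](C)/[NH+:7]=[N:9]\N` is drawn with a negative formal charge on C8 next to a positive formal charge on N7. The reacting atoms H9, N9, N7, C8 and C1 make a ring of five atoms.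

From these structures the forecaster reasoned that a ring of five would be an awkward frame for moving a hydrogen atom. It thought that the two remaining methyl groups should do little to steady a carbanion. The forecaster judged that methane should be a poor leaving fragment and that a methyl carbon should be a poor taker of the hydrogen. The forecaster concluded that the products should lie high above the reactant and that the transition state would therefore look like the products. It expected the carbon-carbon bond to be stretched long at that point, and it expected the new carbon-hydrogen bond to be only somewhat beyond its normal length. The forecaster argued that the barrier should be very high because an awkward cyclic hydrogen shift would be combined with the making of a poorly steadied carbanion.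

Now the calculation, geometry before energy. According to the calculation, the path runs in one stage. The starting minimum has C8-C1 measuring 1.54 Å at the reactant end of the path and N9-H9 measuring 1.02 Å. The saddle point shows lengths of 1.49 Å for C1-H9 and 2.53 Å for C8-C1 and 1.22 Å for N9-H9 at the transition state. In the methane that leaves, the calculation gives C1-H9 measuring 1.10 Å at the product end of the path.

How far has each bond changed at that point? A word on the measures: the bond orders are of Wiberg's kind, in the IAO basis and the charges are IAO charges, at B3LYP-D3(BJ)/def2-SVP. The calculation gives a C8-C1 bond order of 0.32 at the transition state and an N9-H9 bond order of 0.53. For the new bond it gives a C1-H9 bond order of 0.42. Expressed as progress, C8-C1 has covered 68% of the way to its product bond order, while N9-H9 has covered 42% of the way to its product bond order. For the bond to methane, C1-H9 has covered 43% of the way to its product bond order. Over the whole set, the three forming and breaking bonds have made 51% of their change in bond order on average. The calculation also gives a synchronicity of 0.83 at the transition state. The bond between C8 and N7, drawn single on both sides, has a C8-N7 bond order of 1.37 at the transition state. On the departing methyl carbon the calculation puts -0.40 e on C1 at the reactant end of the path and -0.63 e on C1 at the transition state.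

The energies remain. As a convention, unless something else is named, an energy here is an electronic energy at M06-2X/def2-TZVP on geometries from B3LYP-D3(BJ)/def2-SVP in the gas phase, and a barrier is counted from the minimum at the reactant end of the path. For the climb the calculation gives a barrier of 71.3 kcal/mol in electronic energy above the minimum at the reactant end of the path at M06-2X/def2-TZVP//B3LYP-D3(BJ)/def2-SVP in the gas phase. Across the step it gives a reaction energy of 29.5 kcal/mol in electronic energy between the minima at the two ends of the path at M06-2X/def2-TZVP//B3LYP-D3(BJ)/def2-SVP in the gas phase.

The verdicts, item by item. On the barrier: the blind forecast of 82.0 kcal/mol for the barrier in electronic energy above the minimum at the reactant end of the path at M06-2X/def2-TZVP//B3LYP-D3(BJ)/def2-SVP in the gas phase came out 10.7 kcal/mol too high. On the place of the transition state: the blind forecast that the transition state would be late does not hold: the transition state is central. On the forming bond: the blind forecast of 1.38 Å for C1-H9 at the transition state came out 0.11 Å too short, which counts as a hit. On the breaking carbon-carbon bond: the forecast of 2.20 Å for C8-C1 came out 0.33 Å too short.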